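Only the structures, the bonds that change, the level and the medium lay before the forecaster, and no number of the calculation did. The reaction as drawn is `c1cc[n:4]cc1.C#C[CH2:8][N+:9](C)(C)C>>C#C[CH2:8][n+:4]1ccccc1.C[N:9](C)C`. As drawn, from left to right, this step is a bimolecular transfer of an alkyl group from an onium salt to an azine. Partner A is `c1cc[n:4]cc1`, which bears N4, and partner B is `C#C[CH2:8][N+:9](C)(C)C`, which bears C8 and N9. In partner B, N9 is a quaternary nitrogen with a formal positive charge; it carries three methyl groups and C8, a methylene carbon joined to the alkyne. In partner A, N4 is the nitrogen of a six-membered ring and has no formal charge. The drawn change is plain: N4-C8 forms, C8-N9 breaks, the positive charge stands on N4 in the product, and N9 leaves in a neutral amine with its three methyl groups.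

From these structures the forecaster reasoned that N4 would approach C8 from the side opposite N9. It thought that a primary carbon would offer minimal hindrance and that the neighbouring triple bond would stabilise the partially bonded carbon. The forecaster judged the departing amine a reasonably good leaving group and the ring nitrogen only moderately nucleophilic. It argued that the ring nitrogen was the weaker base, so the transfer of the group from N9 to N4 should be mildly uphill. Such an exchange should have a transition state displaced toward the product side. The forming bond N4-C8 should then be a little shorter than the breaking bond C8-N9, and both should be stretched. The forecaster concluded with a figure for the barrier and a length for each bond, and it expected a late transition state.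

The path has a single stage, and the saddle point on it has a single imaginary frequency of 487i cm-1. Partner B enters with a C8-N9 distance of 1.52 Å at the reactant end of the path, and the path ends with an N4-C8 distance of 1.49 Å at the product end of the path. The optimised saddle point has an N4-C8 distance of 2.03 Å at the transition state. The forecast of 2.05 Å for N4-C8 is 0.02 Å longer than the calculated value and counts as a hit. The same structure has a C8-N9 distance of 2.16 Å. The forecast of 2.15 Å for C8-N9 is 0.01 Å shorter than the calculated value and counts as a hit.

The next question is how high this saddle point stands. The level is ωB97M-V/def2-TZVP//B3LYP-D3(BJ)/ma-def2-SVP (with p functions on hydrogen) in a conductor-like polarizable continuum model of acetonitrile and the energies are given in electronic energy, unless something else is named; a barrier is counted from the separated molecules; the geometries were optimised in that medium too. The step as a whole comes with a reaction energy of 9.8 kcal/mol in electronic energy between the separate, relaxed molecules of the two sides at ωB97M-V/def2-TZVP//B3LYP-D3(BJ)/ma-def2-SVP (with p functions on hydrogen) in a conductor-like polarizable continuum model of acetonitrile. For the saddle point split into its two partners, the 0.6 kcal/mol of electronic energy to distort partner A, the 37.4 kcal/mol of electronic energy to distort partner B and the electronic interaction energy of -13.2 kcal/mol between them add up to the barrier of 24.8 kcal/mol in electronic energy above the separated molecules at B3LYP-D3(BJ)/ma-def2-SVP (with p functions on hydrogen) in a conductor-like polarizable continuum model of acetonitrile. The medium enters the count as well: going from the gas phase to a conductor-like polarizable continuum model of acetonitrile at B3LYP-D3(BJ)/ma-def2-SVP (with p functions on hydrogen), both on the geometries optimised in a conductor-like polarizable continuum model of acetonitrile, in electronic energy, raises the barrier, counted from the separated molecules, by 15.1 kcal/mol. With the saddle point and the minima on both sides kept as optimised at B3LYP-D3(BJ)/ma-def2-SVP (with p functions on hydrogen), the barrier in electronic energy above the separated molecules in a conductor-like polarizable continuum model of acetonitrile comes to 24.8 kcal/mol at B3LYP-D3(BJ)/ma-def2-SVP (with p functions on hydrogen), 25.0 kcal/mol at B3LYP-D3(BJ)/def2-TZVP, 33.2 kcal/mol at M06-2X/def2-TZVP, 31.8 kcal/mol at ωB97X-D/def2-TZVP and 31.8 kcal/mol at ωB97M-V/def2-TZVP. The blind forecast of 25.0 kcal/mol for the barrier in electronic energy above the separated molecules at ωB97M-V/def2-TZVP//B3LYP-D3(BJ)/ma-def2-SVP (with p functions on hydrogen) in a conductor-like polarizable continuum model of acetonitrile lies 6.8 kcal/mol under the calculated value.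

Charges and bond orders come next. Bond orders are Wiberg bond orders in the IAO basis and charges are IAO charges, at B3LYP-D3(BJ)/ma-def2-SVP (with p functions on hydrogen). Partner A has given up 0.36 e of charge at the transition state, and partner B has taken up 0.36 e of charge at the transition state. The calculation places a charge of -0.33 e on N4 at the reactant end of the path beside a charge of -0.14 e on N4 at the transition state. The departing nitrogen has a charge of 0.08 e on N9 at the reactant end of the path and a charge of -0.11 e on N9 at the transition state. The saddle point carries an N4-C8 bond order of 0.40 and a C8-N9 bond order of 0.35. N4-C8 stands at 44% of its change in bond order, and C8-N9 stands at 63% of its change in bond order. The motion across the saddle point divides as well: N4-C8 makes up 47% of the stretching of the two forming and breaking bonds in the imaginary mode, and C8-N9 makes up 53% of the stretching of the two forming and breaking bonds in the imaginary mode. The two forming and breaking bonds have made 53% of their change in bond order on average at the transition state. As to the place of the saddle point on the path, the blind forecast that the transition state would be late does not hold: the transition state is central.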